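Reading `CC(=O)OC[C:2](=[C:1]=[O:10])[C:8](C)=[O:9].CO[C:6]#[CH:3]>>CO[c:6]1[o:9][c:8](C)[c:2](COC(C)=O)[c:1](=[O:10])[cH:3]1`, two bonds have to be made, O9-C6 and C1-C3, and each of them joins one partner to the other.

As drawn, from left to right, this step is a [4+2] cycloaddition of an alpha-oxoketene with an alkyne to a 4H-pyran-4-one.

Take the partners one at a time, the way you would look over two bottles on the shelf. The ketene partner is `CC(=O)OC[C:2](=[C:1]=[O:10])[C:8](C)=[O:9]`. Its ketene unit runs O10, C1, C2, with C1 doubly bonded to both of its neighbours. C2 carries two substituents: a methylene bearing an acetate ester, and an acetyl group whose carbonyl carbon is C8 and whose oxygen is O9. C8 also carries a methyl group. Read along the molecule, O9, C8, C2 and C1 make a run of four atoms with a double bond at each end of it.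

The alkyne is `CO[C:6]#[CH:3]`. C6 carries a methoxy group, and C3 is the open end of the triple bond, with one hydrogen on it. That gives two atoms to add to the run of four, so a ring of six can close.

The product is `CO[c:6]1[o:9][c:8](C)[c:2](COC(C)=O)[c:1](=[O:10])[cH:3]1`. Walk round its ring: O9, C6, C3, C1, C2, C8, and back to O9. The new O9-C6 bond puts the carbon with the methoxy group right next to the ring oxygen. The new C1-C3 bond puts the carbon with the hydrogen right next to C1, and O10 ends up as the ketone oxygen on C1.

Nothing leaves in this step: every atom of both partners is still there in the product, and no bond is cut through altogether. The rest of the change is a shuffle of bonds along the ring. Written with localised bonds, O9-C8 drops to a single bond and C8-C2 rises to a double bond. C2-C1 drops to a single bond, and C6-C3 drops to a double bond. The acetate ester stays as it is, still on its methylene at C2, and the methyl group stays on C8. So the finished ring carries four things around its edge: the methoxy group on C6, the ketone oxygen on C1, the ester arm on C2 and the methyl group on C8.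

Counted from the complex of the two partners, the energies are electronic, at B3LYP-D3(BJ)/def2-SVP in the gas phase; how far a bond has come is measured by the share made of its change in Wiberg bond order from end to end of the path.

The barrier comes to 12.4 kcal/mol, the reaction energy to -65.5 kcal/mol.

The saddle point in numbers: O9-C6 2.66 Å (bond order 0.03) and C1-C3 2.01 Å (bond order 0.37).

On the mean the two forming bonds have come 18% of their way at the saddle point; the 102 steps of its class computed alike show a median of 24%, eight of ten between 15% and 27%: this step lies inside that span.

Up to a reaction energy of -58.8 kcal/mol, their median, these steps make up the more downhill half, with saddle points at a median of 21%; the other half at 26%: in this class the bonds have come less far at the saddle points of the more downhill steps; this step is of the more downhill half.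

Three classes computed alike, in the order of their median reaction energies, each with that median and with the median of how far the bonds have come at its saddle points: this step's class, 102 steps: -58.8 kcal/mol, 24%; a Diels-Alder reaction of a 2-pyrone with an alkene, 32 steps: -13.6 kcal/mol, 40%; a 1,3-borotropic shift of an allylboron compound, 52 steps: +5.4 kcal/mol, 54%.

In 0 of every 100 steps of this step's class the bond that stands in O9-C6's place is further along at the saddle point than the one in C1-C3's, in 81 the other way round; in 19 the two are level or no call can be made; in this step C1-C3 is the further along.

In this step's class the bonds have come within 9 points of the class's median in eight of ten or more of the steps: so much to allow for on a next step of the class; less far the more downhill that next step is. At the more reliable ωB97M-V/def2-TZVP the median reaction energy for the Diels-Alder reaction of a 2-pyrone with an alkene would be about -21 kcal/mol in place of -13.6 kcal/mol.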